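Look at what sits on the reacting atoms in `COC(=O)[C@@:2]12[CH:1]=[CH:7][C@@H:5]([C:6](=O)[O:11]1)[CH:4]=[C:3]2C(C)=O>>COC(=O)[c:2]1[cH:1][cH:7][cH:5][cH:4][c:3]1C(C)=O.O=[C:6]=[O:11]`: a methyl ester group on C2, an acetyl group on its neighbour C3, and a hydrogen on C5. As drawn, from left to right, this step is a retro-Diels-Alder loss of carbon dioxide from the bicyclic adduct of a 2-pyrone and an alkyne. What is the one molecule on the left? It is a bicyclic compound with bridgeheads C2 and C5, joined by three bridges of two atoms each: C1 and C7 with a double bond between them, C3 and C4 with another, and O11 and C6 as a lactone link, C6 carrying a carbonyl oxygen. What do you find on the right? Two molecules: `COC(=O)[c:2]1[cH:1][cH:7][cH:5][cH:4][c:3]1C(C)=O`, a benzene ring with the methyl ester and the acetyl group on neighbouring carbons, and `O=[C:6]=[O:11]`, carbon dioxide. Which bonds are gone? C5-C6 breaks and C2-O11 breaks. These two bonds are the ends of one bridge, so that bridge, C6 with O11 and the carbonyl oxygen, is the carbon dioxide. Which bonds are new? Search for a pair of atoms bonded on the right and apart on the left, and you find none. What you do find is a change of bond type between atoms already joined. O11-C6 rises to a double bond. C5-C7, C5-C4, C1-C2 and C2-C3 gain double-bond character, and the drawn double bonds C7-C1 and C4-C3 become bonds of the benzene ring, which C1, C2, C3, C4, C5 and C7 make up. For both reaction energies the reactant side's energy is taken off the product side's: a difference between the separate, relaxed molecules of the two sides; energies, geometries and harmonic frequencies alike come from B3LYP-D3(BJ)/def2-SVP, gas phase; in this class one molecule becomes two; 298.15 K, every species an ideal gas at 1 atm. This step's reaction energy is -47.4 kcal/mol in electronic energy and -61.0 kcal/mol in free energy: a correction of -13.6 kcal/mol. The entropy term alone comes to -13.0 kcal/mol: two molecules move and turn freely where one did, and what was vibration is now free motion; the rest of the correction, -0.6 kcal/mol, is zero-point energy and thermal enthalpy. Leaving the class aside and counting all 8,144 computed steps in which one molecule becomes two, none larger than 24 non-hydrogen atoms, around a median of -15.1 kcal/mol, four in five of the corrections lie from -17.1 kcal/mol to -13.3 kcal/mol; a step of an unknown class can go by this: take 15.1 kcal/mol off its electronic reaction energy, give or take 2.0 kcal/mol. That margin comes from the steps counted, most of which lose a small molecule, and does not hold for every class: many steps that split a molecule take off about 18 kcal/mol. Among 367 counted steps of this class the median correction is -13.5 kcal/mol; -14.4 kcal/mol to -12.9 kcal/mol holds four in five; this step lies inside that range. With the class known, take 13.5 kcal/mol off a further step's electronic reaction energy to get the one in free energy, with a margin of 0.9 kcal/mol, that range's farthest reach from its median; the two margins come from how far the corrections scatter; the error of the level itself is in neither. For this step the coarser estimate is -62.5 kcal/mol, the computed value -61.0 kcal/mol: 1.5 kcal/mol away, inside the coarser rule's margin of 2.0 kcal/mol. The class's rule, worked likewise: -47.4 kcal/mol less 13.5 kcal/mol gives -60.9 kcal/mol, 0.1 kcal/mol from the computed -61.0 kcal/mol, inside the class's margin of 0.9 kcal/mol; here the class's rule comes nearer.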